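Notes on the two ways this ring can close. Start with the drawings. The azide `CS(=O)(=O)[N:4]=[N+:3]=[N-:2]` has a methanesulfonyl group on N4. N4 is double-bonded to N3, which carries the formal plus charge, and N3 is double-bonded to the terminal atom N2, which carries the formal minus charge and no substituent. The alkyne `FC(F)(F)[C:1]#[CH:9]` has a trifluoromethyl group on C1 and a hydrogen on C9, with a triple bond between those two carbons. Each molecule therefore has two unlike reacting ends, so the ends can pair up in two ways. Either way the product has a five-membered ring.

Path one is the substituted carbon at substituted nitrogen path, drawn as `CS(=O)(=O)[N:4]=[N+:3]=[N-:2].FC(F)(F)[C:1]#[CH:9]>>CS(=O)(=O)[n:4]1[n:3][n:2][cH:9][c:1]1C(F)(F)F`. Here N4-C1 forms and N2-C9 forms. In the product, `CS(=O)(=O)n1nncc1C(F)(F)F`, the carbon with the trifluoromethyl group is bonded directly to the nitrogen with the sulfonyl group.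

Path two is the substituted carbon at terminal nitrogen path, drawn as `CS(=O)(=O)[N:4]=[N+:3]=[N-:2].FC(F)(F)[C:1]#[CH:9]>>CS(=O)(=O)[n:4]1[n:3][n:2][c:1](C(F)(F)F)[cH:9]1`. Here the pairing is swapped: N4-C9 forms and N2-C1 forms. In the product, `CS(=O)(=O)n1cc(C(F)(F)F)nn1`, the ring carbon with the hydrogen is now the neighbour of the sulfonyl nitrogen.

The atoms and the bond count are the same on both sides of the fork, and only the orientation differs. That leaves several open questions. How long are the two new bonds at each saddle point? Do they come along evenly? What barrier does each path have, counted from the same separated molecules? And what do the two ring products come to?

Take the geometry of path one. The calculation has 2.16 Å for N4-C1 and 2.13 Å for N2-C9 at the transition state of the substituted carbon at substituted nitrogen path. The matching structure on path two has 2.15 Å for N4-C9 and 2.20 Å for N2-C1 at the transition state of the substituted carbon at terminal nitrogen path.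

Now the energies. What follows is electronic energy at ωB97M-V/def2-TZVP on geometries from B3LYP-D3(BJ)/def2-SVP in the gas phase, with each barrier counted from the separated molecules, wherever nothing else is named. Both paths share one zero, the azide and the alkyne apart, so the two barriers can be compared directly. From the substituted carbon at substituted nitrogen path to the substituted carbon at terminal nitrogen path the barrier in electronic energy above the separated molecules at ωB97M-V/def2-TZVP//B3LYP-D3(BJ)/def2-SVP in the gas phase goes down by 1.7 kcal/mol, from 19.8 kcal/mol to 18.1 kcal/mol. Of the two orientations, the substituted carbon at terminal nitrogen path is favoured over the substituted carbon at substituted nitrogen path, of the paths computed.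

Next, what sets the two saddle points apart, one question at a time. Start with the distances on path two: N4-C9 at the transition state of the substituted carbon at terminal nitrogen path, 2.15 Å, is shorter than N2-C1, 2.20 Å. To talk about progress, I need the definition. The bond orders are of Wiberg's kind, in the IAO basis, at B3LYP-D3(BJ)/def2-SVP. For path one, N2-C9 and N4-C1 are about equally far along at the transition state of the substituted carbon at substituted nitrogen path. For path two, at the transition state of the substituted carbon at terminal nitrogen path, N4-C9 and N2-C1 are about equally far along. On position along the reaction coordinate, the transition state is early in both paths. Setting the two paths side by side, the two paths are about the same in the mean share of their change in bond order that the two forming bonds have made and the synchronicity, all at the transition state.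

Now the two ring products. The reaction energy in electronic energy between the separate, relaxed molecules of the two sides at ωB97M-V/def2-TZVP//B3LYP-D3(BJ)/def2-SVP in the gas phase on the substituted carbon at substituted nitrogen path, -64.8 kcal/mol, is higher than that on the substituted carbon at terminal nitrogen path, -70.0 kcal/mol.

One more pair of barriers belongs in these notes, for reading beside the gap above. The barrier in electronic energy above the separated molecules at B3LYP-D3(BJ)/def2-SVP in the gas phase on the substituted carbon at substituted nitrogen path, 12.5 kcal/mol, and that on the substituted carbon at terminal nitrogen path, 12.4 kcal/mol, are about the same.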